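Both reactions start from the same molecule, `C=[N+]=[N-]`, and in both it adds across the double bond of a five-membered carbocycle. The two reactions as drawn are `[CH2:5]=[N+:9]=[N-:4].CCC[C:2]1=[CH:6]CCC1>>CCC[C@:2]12CCC[C@H:6]1[CH2:5][N:9]=[N:4]2` and `[CH2:5]=[N+:9]=[N-:4].C1C[CH:6]=[C:2](C2OCCO2)C1>>C1C[C@@H:6]2[CH2:5][N:9]=[N:4][C@:2]2(C2OCCO2)C1`. In each, two bonds form: C5-C6, from the methylene end to the ring carbon that bears a hydrogen, and N4-C2, from the terminal nitrogen to the ring carbon that bears the substituent. A new five-membered ring closes.

One group differs. The alkene `CCC[C:2]1=[CH:6]CCC1` carries a propyl group on C2, an open chain of three carbons. The alkene `[CH:6]1=[C:2](C2OCCO2)CCC1` carries a 1,3-dioxolan-2-yl group on that atom, a five-membered ring with two oxygen atoms, bound through the carbon between them. The varied group thus stands on an atom that gains a bond, and next to C6, the atom that gains the other one.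

Does this change of group alter the barrier? Does it reach N4-C2, C5-C6, or both? Where does each step end?

For the energies, energies are given in electronic energy at ωB97M-V/def2-TZVP//B3LYP-D3(BJ)/def2-SVP in the gas phase and a barrier is counted from the separated molecules, unless something else is named. On the barrier, from the 1,3-dioxolan-2-yl member to the propyl member the barrier in electronic energy above the separated molecules at ωB97M-V/def2-TZVP//B3LYP-D3(BJ)/def2-SVP in the gas phase goes up by 3.0 kcal/mol, from 14.7 kcal/mol to 17.7 kcal/mol.

Now the two transition states, each with its five reacting atoms in a ring. The bond orders are of Wiberg's kind, in the IAO basis and the charges are IAO charges, at B3LYP-D3(BJ)/def2-SVP. As for the position on the path, the transition state is early in both members. How far has N4-C2 come, at the carbon that carries the group, and how far C5-C6, and what charge do C5 and N4 carry? The two members are about the same in the share of its change in bond order that C5-C6 has made, the share of its change in bond order that N4-C2 has made, the charge on C5 and the charge on N4, all at the transition state.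

The two alkene carbons remain. At C2, the atom bearing the varied group, the charge on C2 at the transition state of the 1,3-dioxolan-2-yl member, -0.04 e, is more negative than that at the transition state of the propyl member, -0.01 e. At its neighbour C6, the charge on C6 at the transition state of the propyl member, -0.16 e, is more negative than that at the transition state of the 1,3-dioxolan-2-yl member, -0.13 e.

The step ends in `CCC[C@:2]12CCC[C@H:6]1[CH2:5][N:9]=[N:4]2` and `C1C[C@@H:6]2[CH2:5][N:9]=[N:4][C@:2]2(C2OCCO2)C1`, with N4 and N9 joined by a double bond and C2 and C6, like C5 and N9, by a single one. For these two products, the reaction energy in electronic energy between the separate, relaxed molecules of the two sides at ωB97M-V/def2-TZVP//B3LYP-D3(BJ)/def2-SVP in the gas phase for the propyl member, -41.8 kcal/mol, is higher than that for the 1,3-dioxolan-2-yl member, -43.6 kcal/mol.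

At a second level of theory, the barrier in electronic energy above the separated molecules at B3LYP-D3(BJ)/def2-SVP in the gas phase for the 1,3-dioxolan-2-yl member, 10.8 kcal/mol, is lower than that for the propyl member, 13.8 kcal/mol.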